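How high is the barrier of the step `FC(F)/[C:4](=[CH:5]\CCCC[CH:8]=[CH2:6])[CH:7]=[CH2:2]>>FC(F)[C:4]1=[CH:7][CH2:2][CH2:6][C@H:8]2CCCC[C@@H:5]21`, and how far does that number differ from one level of theory to another?

Two bonds have to be made, C5-C8 and C2-C6, and the drawing shows no bond that breaks. C5-C4 drops to a single bond. C7-C2 drops to a single bond, and so does C8-C6. C4-C7 rises to a double bond. In the reactant, a chain of four methylene groups links C5 to C8, and the difluoromethyl group stands on C4. It still stands there in the product, which has two six-membered rings sharing one bond. The step drawn here, read from left to right, is an intramolecular Diels-Alder reaction.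

The saddle point and the minima on both sides were optimised at B3LYP-D3(BJ)/def2-SVP, and at the saddle point the ring fusion is trans. Every other level here is a single point on those structures. Two things are open. What does each other level do to the barrier? And what value does the barrier take at each one?

Unless something else is named, barriers are counted from the reactant at its lowest located minimum and given in electronic energy, in the gas phase, at B3LYP-D3(BJ)/def2-SVP.

Begin with a change of basis set: from B3LYP-D3(BJ)/def2-SVP to B3LYP-D3(BJ)/6-31G(d)//B3LYP-D3(BJ)/def2-SVP the barrier, counted from the reactant at its lowest located minimum, moves by 0.4 kcal/mol: the two values count as about the same; both barriers are in electronic energy in the gas phase. The second level on that basis set comes next, and from B3LYP-D3(BJ)/def2-SVP to B3LYP/6-31G(d)//B3LYP-D3(BJ)/def2-SVP the barrier, counted from the reactant at its lowest located minimum, rises by 6.5 kcal/mol; both barriers are in electronic energy in the gas phase. A different functional on the original basis set is the last case: from B3LYP-D3(BJ)/def2-SVP to ωB97X-D/def2-SVP//B3LYP-D3(BJ)/def2-SVP the barrier, counted from the reactant at its lowest located minimum, rises by 3.9 kcal/mol; both barriers are in electronic energy in the gas phase.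

Now the barriers themselves, in the same order of levels, starting from the level of the optimisation. The step carries a 16.7 kcal/mol barrier above the reactant at its lowest located minimum, in electronic energy at B3LYP-D3(BJ)/def2-SVP in the gas phase. The first single point supplies a 17.1 kcal/mol barrier above the reactant at its lowest located minimum, in electronic energy at B3LYP-D3(BJ)/6-31G(d)//B3LYP-D3(BJ)/def2-SVP in the gas phase. The second supplies a 23.2 kcal/mol barrier above the reactant at its lowest located minimum, in electronic energy at B3LYP/6-31G(d)//B3LYP-D3(BJ)/def2-SVP in the gas phase. The third supplies a 20.6 kcal/mol barrier above the reactant at its lowest located minimum, in electronic energy at ωB97X-D/def2-SVP//B3LYP-D3(BJ)/def2-SVP in the gas phase.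

What remains is the energy of the whole step, from the open chain to the two rings, and the levels keep their order. The calculation assigns the step a -45.9 kcal/mol reaction energy between the reactant and the product, each at its lowest located minimum, in electronic energy at B3LYP-D3(BJ)/def2-SVP in the gas phase. The first single point supplies a -45.6 kcal/mol reaction energy between the reactant and the product, each at its lowest located minimum, in electronic energy at B3LYP-D3(BJ)/6-31G(d)//B3LYP-D3(BJ)/def2-SVP in the gas phase. The second supplies a -41.3 kcal/mol reaction energy between the reactant and the product, each at its lowest located minimum, in electronic energy at B3LYP/6-31G(d)//B3LYP-D3(BJ)/def2-SVP in the gas phase. The third supplies a -53.9 kcal/mol reaction energy between the reactant and the product, each at its lowest located minimum, in electronic energy at ωB97X-D/def2-SVP//B3LYP-D3(BJ)/def2-SVP in the gas phase. Outside that comparison, ωB97M-V/def2-TZVP, which benchmarks usually find more accurate, gives this step a barrier of 22.7 kcal/mol and a reaction energy of -47.6 kcal/mol on the same geometries.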